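`[CH:3]#[N+:4][CH2-:2].COC(=O)C[C:9]#[CH:7]>>COC(=O)C[C:9]1=[CH:7][CH2:2][N:4]=[CH:3]1`

`c1ccc([C:3]#[N+:4][CH2-:2])cc1.COC(=O)C[C:9]#[CH:7]>>COC(=O)C[C:9]1=[CH:7][CH2:2][N:4]=[C:3]1c1ccccc1`

One class holds both reactions shown: taken from left to right as drawn, either one is a 1,3-dipolar cycloaddition of a nitrile ylide to an alkyne.

The hydrogen member and the phenyl member share one alkyne on the left-hand side: a terminal carbon-carbon triple bond, C9-C7, with a hydrogen on C7 and, on C9, a methylene that carries the methyl ester. They also share the three-atom chain of the nitrile ylide, C3, N4 and C2, with a carbon-nitrogen triple bond at the C3 end, the formal positive charge on N4 and the formal negative charge on the methylene end C2. On the right-hand side of each member stands one molecule, a ring of five atoms with one nitrogen among them and no formal charges. The ring runs from C9 through C7, C2, N4 and C3 and back to C9. The right-hand side has two bonds that the left-hand side lacks: C3-C9 and C2-C7. No link between two atoms is gone. The C9-C7 triple bond stands as a double bond on the right, and the carbon-nitrogen triple bond of the ylide stands as a double bond there as well. The one group that differs is the substituent on C3: hydrogen in the hydrogen member, phenyl in the phenyl member. On both sides it stands directly on C3, an atom whose bonds change: at the end of the ylide chain on the left, and on the ring carbon that carries the new C3-C9 bond on the right.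

Both reaction energies are defined alike: the difference between the separate, relaxed molecules of the two sides, with the left-hand side subtracted; neither the kind of energy nor the medium changes: each number is an electronic reaction energy in the gas phase; the structures of reactants and products were optimised once, at B3LYP-D3(BJ)/def2-SVP, and both levels use them; lower means more negative or less positive, and a lower member is named only where the two differ by more than 1.0 kcal/mol.

At B3LYP/def2-SVP the hydrogen member shows a reaction energy of -88.6 kcal/mol, the phenyl member one of -83.8 kcal/mol; the difference comes to 4.8 kcal/mol, and the lower value belongs to the hydrogen member.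

The reaction energies at B3LYP-D3(BJ)/def2-SVP are -94.0 kcal/mol (the hydrogen member) and -94.2 kcal/mol (the phenyl member); with a difference of 0.2 kcal/mol no lower member is named.

On paper, the phenyl member's reaction forwards and the hydrogen member's backwards add up to an exchange, whose energy is the phenyl member's reaction energy less the hydrogen member's.

On going from B3LYP/def2-SVP to B3LYP-D3(BJ)/def2-SVP the reaction energy of the hydrogen member shifts by -5.4 kcal/mol, the one of the phenyl member by -10.4 kcal/mol; the difference was +4.8 kcal/mol and becomes -0.2 kcal/mol: a change of 5.0 kcal/mol.

From 305 reactions of this class 330 pairs were formed and counted: signs aside, the median is 7.0 kcal/mol for a reaction energy's shift and 0.7 kcal/mol for a difference's change, and 1.4 kcal/mol bounds the change in eight pairs out of ten; of 218 pairs with a lower member at B3LYP/def2-SVP, that member is still the lower at B3LYP-D3(BJ)/def2-SVP in 161, the other one in 1, and the call is too close in 56; this pair was itself counted for the class.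

If a pair is a new one of this class, the difference at B3LYP/def2-SVP serves as the estimate at B3LYP-D3(BJ)/def2-SVP, to within 1.4 kcal/mol eight times out of ten; of the 218 ranked pairs the ranking survives in 161; a difference changes by 0.7 kcal/mol in the median, a reaction energy on its own shifts by 7.0 kcal/mol: at least twice as much; the 1.4 kcal/mol reflects how the differences scatter, not how accurate either level is.

This pair's own difference changes by 5.0 kcal/mol between the two settings, outside the rule's 1.4 kcal/mol; the hydrogen member lies lower at B3LYP/def2-SVP, while at B3LYP-D3(BJ)/def2-SVP no lower member can be named.

How often such an estimate holds was counted on some computed cases of the class; for further cases it may hold less often.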